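The bonds to account for in `CC(=O)c1c[nH:9][c:3](=[O:5])cn1.[OH2:4]>>CC(=O)c1c[n:9][c:3]([OH:5])cn1.[OH2:4]` are four: H9-N9 and O4-H4 break, H9-O4 and O5-H4 form. Read the drawing from the ring side. N9 gives up H9 to O4 of the water molecule, that water hands H4 over to O5, and C3-O5 drops to a single bond. The ring has six atoms, two of them nitrogen, and its acetyl group is drawn unchanged on both sides.

As drawn, from left to right, this step is a tautomerisation by a 1,3-proton shift over one relay molecule.

Before planning around this step, a chemist wants one number for its barrier, and that raises practical questions. How high is the saddle point? Where does the count begin? How much does the figure move when the method changes while the structures stay put? And what happens when the surrounding medium is switched on?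

The setting, unless another is named: electronic energy, ωB97M-V/def2-TZVP//B3LYP-D3(BJ)/ma-def2-SVP (with p functions on hydrogen), a conductor-like polarizable continuum model of water, with a barrier measured from the separated molecules; the geometries were optimised in that medium too.

Taking the height of the saddle point, the calculation arrives at a barrier of 10.9 kcal/mol above the separated molecules, in electronic energy at ωB97M-V/def2-TZVP//B3LYP-D3(BJ)/ma-def2-SVP (with p functions on hydrogen) in a conductor-like polarizable continuum model of water.

The path itself begins at the complex of the two partners, a minimum of its own. Counted from there, the same saddle point carries a barrier of 16.1 kcal/mol above the complex of the two partners, in electronic energy at ωB97M-V/def2-TZVP//B3LYP-D3(BJ)/ma-def2-SVP (with p functions on hydrogen) in a conductor-like polarizable continuum model of water.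

The two starting points can also be compared with the method that produced the geometries. Counted from the complex of the two partners the barrier in electronic energy at B3LYP-D3(BJ)/ma-def2-SVP (with p functions on hydrogen) in a conductor-like polarizable continuum model of water is 5.3 kcal/mol higher than counted from the separated molecules. One caution: in a basis of this size each partner borrows the other's basis functions once the two are close, which lowers the complex and the transition state by a few kcal/mol against the separated molecules (basis-set superposition).

Now for the choice of method, with the structures held fixed and the energies worked out anew on each of them. Here, one set of structures, the saddle point and the minima on both sides as optimised at B3LYP-D3(BJ)/ma-def2-SVP (with p functions on hydrogen), gives a barrier in electronic energy above the separated molecules in a conductor-like polarizable continuum model of water of 9.6 kcal/mol at B3LYP-D3(BJ)/ma-def2-SVP (with p functions on hydrogen), 8.1 kcal/mol at PBE0-D3(BJ)/def2-TZVP, 12.9 kcal/mol at ωB97X-D/def2-TZVP and 10.9 kcal/mol at ωB97M-V/def2-TZVP.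

The surroundings come last. Going from the gas phase to a conductor-like polarizable continuum model of water at B3LYP-D3(BJ)/ma-def2-SVP (with p functions on hydrogen), both on the geometries optimised in a conductor-like polarizable continuum model of water, in electronic energy, raises the barrier, counted from the separated molecules, by 7.5 kcal/mol. Two further media complete the comparison: going from the gas phase to a conductor-like polarizable continuum model of dichloromethane at B3LYP-D3(BJ)/ma-def2-SVP (with p functions on hydrogen), both on the geometries optimised in a conductor-like polarizable continuum model of water, in electronic energy, raises the barrier, counted from the separated molecules, by 6.6 kcal/mol, and going from the gas phase to a conductor-like polarizable continuum model of acetonitrile at B3LYP-D3(BJ)/ma-def2-SVP (with p functions on hydrogen), both on the geometries optimised in a conductor-like polarizable continuum model of water, in electronic energy, raises the barrier, counted from the separated molecules, by 7.3 kcal/mol.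

Where does the step lead? The ring ends up as `CC(=O)c1c[n:9][c:3]([OH:5])cn1`, and a water molecule comes back out, now holding the former H9 on O4.

The geometry's own method gives a reaction energy of 4.9 kcal/mol between the minima at the two ends of the path, in electronic energy at B3LYP-D3(BJ)/ma-def2-SVP (with p functions on hydrogen) in a conductor-like polarizable continuum model of water.

The path ends with a reaction energy of 3.0 kcal/mol between the minima at the two ends of the path, in electronic energy at ωB97M-V/def2-TZVP//B3LYP-D3(BJ)/ma-def2-SVP (with p functions on hydrogen) in a conductor-like polarizable continuum model of water.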